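The bonds that have to be made and broken are read off the atom labels in `O=c1o[cH:7][cH:5][cH:2][cH:1]1.C/[CH:3]=[CH:6]\CO>>C[C@H:3]1[C@@H:1]2C(=O)O[C@@H:7]([CH:5]=[CH:2]2)[C@H:6]1CO`. As drawn, from left to right, this step is a Diels-Alder reaction of a 2-pyrone with an alkene. Two bonds form, C1-C3 and C7-C6, and no bond breaks outright. The first molecule is a six-membered unsaturated lactone, the pyrone, which written with localised bonds has double bonds at C1-C2 and C5-C7 and a single bond at C2-C5. Its ring oxygen stands on C7 and its carbonyl carbon on C1, and each of these two atoms carries one hydrogen. The second molecule is an allylic alcohol with a cis double bond between C3 and C6. C3 bears a methyl group and one hydrogen, C6 a hydroxymethyl group and one hydrogen. On the product side C3-C6 drops to a single bond, as do C1-C2 and C5-C7, and C2-C5 rises to a double bond. The product is a bicyclic lactone with C1 and C7 as bridgeheads, joined by three bridges: the carbonyl carbon with the ring oxygen, then C2 and C5, then C3 and C6. C1, C3, C6 and C7 are all drawn with defined stereochemistry in the product. Each reaction energy is taken between the separate, relaxed molecules of the two sides; all energies are electronic energies in the gas phase; only the level of the energy changes: the geometries are those of B3LYP-D3(BJ)/def2-SVP. This step's reaction energy reads -25.8 kcal/mol at B3LYP-D3(BJ)/def2-SVP and -19.8 kcal/mol at B3LYP-D3(BJ)/def2-TZVP: a shift of +6.0 kcal/mol. Over 317 counted steps of this class, the shift has a median of +7.0 kcal/mol, eight of ten from +6.2 kcal/mol to +8.4 kcal/mol; among those counted, this step lies under that span. As to a further step of the class, add 7.0 kcal/mol to the value at B3LYP-D3(BJ)/def2-SVP, and the result estimates its reaction energy at B3LYP-D3(BJ)/def2-TZVP, usually to within 1.4 kcal/mol, as far as that span reaches from the median; that margin is on the change of level alone. Worked on this step, -25.8 kcal/mol plus 7.0 kcal/mol makes -18.8 kcal/mol; the value computed at B3LYP-D3(BJ)/def2-TZVP is -19.8 kcal/mol; 1.0 kcal/mol apart, inside the margin; a step beyond the span's end nearer the median can still lie inside the margin, which is the span's longer side.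

How often such an estimate holds was counted on some computed cases of the class; for further cases it may hold less often.

With the geometries unchanged, a better level, ωB97M-V/def2-TZVP, gives this step a reaction energy of -31.6 kcal/mol.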